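Right, structures first. The drawing is `CC(=O)/[CH:6]=[N+:9](/C)[O-:4].C[C:7]#[C:5]C>>CC(=O)[C@@H:6]1[N:9](C)[O:4][C:5](C)=[C:7]1C`. I read the groups one atom at a time. C6 carries a hydrogen and an acetyl group, and it is doubly bonded to N9. N9 carries a methyl group and O4. N9 has a formal plus charge and O4 a formal minus charge. On the other partner, C5 and C7 share a triple bond, and each of them bears one methyl group. As drawn, from left to right, this step is a 1,3-dipolar cycloaddition of a nitrone to an alkyne.

Now the bonds. Two bonds form: C6-C7 and O4-C5. Those two links tie the partners to each other at both ends, so a ring closes. The product holds a ring of five atoms. I walk round it: C6, C7, C5, O4, N9. C6-N9 drops to a single bond. C7-C5 is drawn as a double bond in the product. N9 and O4 carry no formal charge there. C6 keeps its hydrogen and its acetyl group, and N9 keeps its methyl group. That settles the drawing, and I commit to it.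

Next come the numbers, and I fix the terms for them now. Unless something else is named, an energy here is an electronic energy at B3LYP-D3(BJ)/def2-SVP in the gas phase and a barrier is counted from the complex of the two partners. Bond orders are Wiberg bond orders in the IAO basis.

I watch two atom pairs along the path: C6 with C7, and O4 with C5. The point at 2% of the stretch of the path in which the bonds change has an electronic energy at B3LYP-D3(BJ)/def2-SVP in the gas phase of 7.6 kcal/mol above the complex of the two partners, with 2.69 Å for C6-C7 (bond order 0.05), 2.49 Å for O4-C5 (0.06).

How high is the climb? The calculation gives a 17.5 kcal/mol barrier at B3LYP-D3(BJ)/def2-SVP in the gas phase, in electronic energy, above the complex of the two partners. Beside it stands a 19.3 kcal/mol barrier at ωB97M-V/def2-TZVP//B3LYP-D3(BJ)/def2-SVP in the gas phase, in electronic energy, above the complex of the two partners. The path has a single stage.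

Where does the transition state lie? The transition state lies at 42% of the stretch of the path in which the bonds change.

How far have the two forming bonds come at that point? At the transition state the two forming bonds stand, on average, at 32% of their change in bond order; under 40% counts as early and over 60% as late, so it is early; the per cent of the stretch measures something else, the place on the way.

I note the shape there. The reacting atoms form a ring of five atoms. The carbonyl group on C6 is s-trans: its oxygen is on the side of its bond to C6 away from the double bond C6-N9.

Now I read the same two atom pairs at the transition state, C6 with C7 and O4 with C5. The point at 42% of the stretch of the path in which the bonds change has an electronic energy at B3LYP-D3(BJ)/def2-SVP in the gas phase of 17.5 kcal/mol above the complex of the two partners, with 2.21 Å for C6-C7 (bond order 0.32), 2.08 Å for O4-C5 (0.33). At 42% of that stretch the path is not yet at its end: the energy there lies 55.5 kcal/mol above the minimum at the product end of the path. The step as a whole carries a -38.0 kcal/mol reaction energy at B3LYP-D3(BJ)/def2-SVP in the gas phase, in electronic energy, between the minima at the two ends of the path.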